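The ring of atoms in which the bonds change takes shape in `[CH2:5]=[S+:8][O-:4].C/[CH:7]=[CH:1]\c1cccc([N+](=O)[O-])c1>>C[C@H:7]1[CH2:5][S:8][O:4][C@H:1]1c1cccc([N+](=O)[O-])c1`. As drawn, from left to right, this step is a 1,3-dipolar cycloaddition of a sulfine (a thiocarbonyl oxide) to an alkene. At the transition state that ring has five atoms: C5, S8, O4, C1 and C7. One partner is the sulfine `[CH2:5]=[S+:8][O-:4]`, a chain of three atoms with the methylene carbon C5 at one end, sulfur S8 in the middle and oxygen O4 at the other end. It is drawn with a double bond between C5 and S8, a formal positive charge on S8 and a formal negative charge on O4. The other partner is the alkene `C/[CH:7]=[CH:1]\c1cccc([N+](=O)[O-])c1`, with a double bond between C7 and C1. C7 carries a methyl group, C1 carries a phenyl ring with a nitro group in the meta position, and the drawing puts these two substituents cis across the double bond. The product side is one molecule, `C[C@H:7]1[CH2:5][S:8][O:4][C@H:1]1c1cccc([N+](=O)[O-])c1`, a five-membered ring that contains sulfur and oxygen. Two bonds are new there: C5-C7 forms between the methylene carbon and the carbon bearing the methyl group, and O4-C1 forms between the oxygen and the carbon bearing the aryl ring. C5-S8 drops to a single bond, and C7-C1 drops to a single bond. The formal charges on S8 and O4 are gone from the product as drawn. C7 and C1 are stereocentres in the product, each drawn with a defined configuration. The transition state is exo, the reference group being the methyl group on C7. The class is one in which two molecules become one; energies, geometries and harmonic frequencies alike come from B3LYP-D3(BJ)/def2-SVP, gas phase; a reaction energy here is the product side's energy less the reactant side's, taken between the separate, relaxed molecules of the two sides. This step's reaction energy is -44.6 kcal/mol in electronic energy and -39.8 kcal/mol with zero-point energy: a correction of +4.8 kcal/mol. The correction is a change in zero-point energy, the energy that every vibration keeps even at absolute zero: one molecule made from two has more vibrations than the two had together. Leaving the class aside and counting all 22,029 computed steps in which two molecules become one, none larger than 28 non-hydrogen atoms, the corrections have their median at +4.5 kcal/mol; +3.4 kcal/mol to +5.6 kcal/mol holds four in five; a step of an unknown class can go by this: add 4.5 kcal/mol to its electronic reaction energy, give or take 1.1 kcal/mol. That count is mostly of cycloadditions, though, and a whole class of any kind can lie outside its margin. +4.7 kcal/mol is the median correction of 512 counted steps of this one class; four in five of them lie from +4.3 kcal/mol to +5.1 kcal/mol; this step's own correction lies inside that range. The reaction energy with zero-point energy of a further step of this class is estimated by its electronic reaction energy plus 4.7 kcal/mol, the margin being 0.4 kcal/mol, that range's farthest reach from its median; neither margin says how accurate a reaction energy is at this level: each measures the spread of the correction. Here the rule by the count of molecules yields -40.1 kcal/mol and the calculation -39.8 kcal/mol: a gap of 0.3 kcal/mol, inside that rule's margin of 1.1 kcal/mol. With the class's median instead, -44.6 kcal/mol plus 4.7 kcal/mol makes -39.9 kcal/mol, 0.1 kcal/mol away from the computed -39.8 kcal/mol, inside the class's margin of 0.4 kcal/mol; the nearer estimate is the class's. The def2-SVP basis is too small for the bonds of oxidised sulfur. With the geometries unchanged, a better level, ωB97M-V/def2-TZVP, gives this step an electronic reaction energy of -36.4 kcal/mol.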